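`Cl[C:6]1=[CH:1]C[CH:7]=[CH:9]1.O=C[C:3](F)=[CH2:4]`

Six atoms make up the ring in which the bonds change at the saddle point: C1, C6, C9 and C7 of the chlorinated cyclopentadiene `ClC1=CCC=C1`, and C3 and C4 of the fluorinated enal `C=C(F)C=O`. With labels the step is `Cl[C:6]1=[CH:1]C[CH:7]=[CH:9]1.O=C[C:3](F)=[CH2:4]>>O=C[C@@:3]1(F)[C@H:1]2C[C@H:7]([CH:9]=[C:6]2Cl)[CH2:4]1`. Two bonds form, C1-C3 and C7-C4. Within the diene unit, C1-C6 drops to a single bond, C9-C7 drops to a single bond, and C6-C9 rises to a double bond. In the enal, C3-C4 drops to a single bond. C6 carries the chlorine. C3 carries both the fluorine and the aldehyde group, while C4 is a methylene end. The product `O=C[C@]1(F)C[C@H]2C=C(Cl)[C@@H]1C2` is a bicyclic aldehyde in which the chlorine stands on the remaining double bond. The transition state located for this step is the exo one, with the enal s-cis.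

The saddle point and the minima on both sides were optimised at B3LYP-D3(BJ)/def2-SVP; every other level discussed below is a single point on those geometries. Two questions are then open for this one case. How high is the barrier at the geometry's own level? And what does each of the other two levels give for the same step?

A convention comes before any figure: unless something else is named, an energy here is an electronic energy at B3LYP-D3(BJ)/def2-SVP in the gas phase, and a barrier is counted from the separated molecules. For the approach of the two molecules, the optimisation level yields a barrier in electronic energy above the separated molecules at B3LYP-D3(BJ)/def2-SVP in the gas phase that comes to 5.5 kcal/mol. Across the whole step it returns a reaction energy in electronic energy between the separate, relaxed molecules of the two sides at B3LYP-D3(BJ)/def2-SVP in the gas phase that comes to -29.6 kcal/mol.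

The next level in the series has a barrier in electronic energy above the separated molecules at B3LYP/6-31G(d)//B3LYP-D3(BJ)/def2-SVP in the gas phase that comes to 14.1 kcal/mol. As for the shift, set against B3LYP-D3(BJ)/def2-SVP, B3LYP/6-31G(d)//B3LYP-D3(BJ)/def2-SVP raises the barrier, counted from the separated molecules, by 8.6 kcal/mol, both in electronic energy in the gas phase. Its value for the whole step is a reaction energy in electronic energy between the separate, relaxed molecules of the two sides at B3LYP/6-31G(d)//B3LYP-D3(BJ)/def2-SVP in the gas phase that comes to -21.8 kcal/mol.

The third level assigns the step a barrier in electronic energy above the separated molecules at M06-2X/6-311+G(d,p)//B3LYP-D3(BJ)/def2-SVP in the gas phase that comes to 9.6 kcal/mol, and to the change from reactants to product it assigns a reaction energy in electronic energy between the separate, relaxed molecules of the two sides at M06-2X/6-311+G(d,p)//B3LYP-D3(BJ)/def2-SVP in the gas phase that comes to -32.3 kcal/mol. For the shift here, set against B3LYP-D3(BJ)/def2-SVP, M06-2X/6-311+G(d,p)//B3LYP-D3(BJ)/def2-SVP raises the barrier, counted from the separated molecules, by 4.1 kcal/mol, both in electronic energy in the gas phase.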